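`c1ccc(O/[CH:9]=[CH:7]/[O:3][CH2:6][C:1]#[CH:8])cc1>>c1ccc(O[C@@H:9]([CH:8]=[C:1]=[CH2:6])[CH:7]=[O:3])cc1`

`CC(C)(C)O/[CH:9]=[CH:7]/[O:3][CH2:6][C:1]#[CH:8]>>CC(C)(C)O[C@H:9]([CH:8]=[C:1]=[CH2:6])[CH:7]=[O:3]`

The pair shown is made of two reactions of a single class: from left to right as drawn, a propargyl Claisen-type [3,3]-sigmatropic rearrangement to an allene each time.

Same skeleton of reacting atoms in the phenoxy member and the tert-butoxy member: C9, C7, O3, C6, C1 and C8, in that order along an open chain on the left-hand side. Each left-hand side is a single molecule: an alkene, C9 and C7, with O3 on C7, and O3 tied through the methylene carbon C6 to a terminal alkyne, C1 and C8. Each right-hand side is a single molecule too: an aldehyde, with C7 as its carbonyl carbon and O3 as its oxygen, and an allene running C8, C1, C6, with C6 as the methylene end. Bond bookkeeping, once for both: C9-C8 is the new bond, and O3-C6 breaks. C7-O3 rises to a double bond, and so does C6-C1. C9-C7 drops to a single bond. C1-C8 drops from triple to double. The one changed group: phenoxy in the phenoxy member, tert-butoxy in the tert-butoxy member. It sits on C9 on both sides, bound through its own oxygen, right on an atom whose bonds change. On the left-hand side C9 is an alkene carbon; on the right-hand side it is a stereocentre carrying the aldehyde carbon C7 and the allene carbon C8.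

The structures of reactants and products were optimised once, at B3LYP-D3(BJ)/def2-SVP, and their harmonic frequencies come from that level too; neither the level nor the medium changes: each number is a reaction energy at B3LYP-D3(BJ)/def2-SVP in the gas phase; a difference of 1.0 kcal/mol or less is too close to call; above that, the lower reaction energy is the more negative or less positive one; right-hand side less left-hand side, taken between the reactant and the product, each at its lowest located minimum: that is either member's reaction energy; free energy is meant at 298.15 K, with each molecule as an ideal gas at 1 atm.

In electronic energy the reaction energy of the phenoxy member is -25.3 kcal/mol and that of the tert-butoxy member -24.0 kcal/mol, so that the phenoxy member lies 1.3 kcal/mol lower.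

The reaction energies in free energy are -26.4 kcal/mol (the phenoxy member) and -24.1 kcal/mol (the tert-butoxy member); the two differ by 2.3 kcal/mol, with the phenoxy member the lower.

Run the tert-butoxy member's reaction forwards and the phenoxy member's backwards, on paper: the energy of that exchange is the tert-butoxy member's reaction energy less the phenoxy member's.

From electronic energy to free energy, -1.1 kcal/mol is the shift of the phenoxy member's reaction energy and -0.1 kcal/mol that of the tert-butoxy member's; with its sign, the difference is +1.3 kcal/mol before and +2.3 kcal/mol after the change, 1.0 kcal/mol apart.

From 54 reactions of this class 79 pairs were formed and counted: one reaction energy shifts by 1.2 kcal/mol and a pair's difference by 0.9 kcal/mol (median sizes); in eight pairs out of ten the difference changes by 1.5 kcal/mol at most; 69 pairs can be ranked in electronic energy, and in free energy the ranking is unchanged in 67, reversed in none and lost, as too close, in 2; that count includes this pair.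

If a further pair from the class is to be judged, no correction is applied: the difference in electronic energy is taken over in free energy, and eight times out of ten that misses by 1.5 kcal/mol or less; the lower member stays the lower in 67 of 69 pairs that can be ranked; one reaction energy alone shifts by 1.2 kcal/mol in the median, more than the 0.9 kcal/mol of a difference but short of double; the counts compare one setting with the other and give no verdict on the harmonic treatment.

For this pair the rule is off by 1.0 kcal/mol, a miss within the 1.5 kcal/mol that covers eight pairs in ten; the phenoxy member stays the lower member, in electronic energy and in free energy.

How often such an estimate holds was counted on some computed cases of the class; for further cases it may hold less often.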